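`CCCC[c:7]1[n:3][n:5][n:6](C)[n:8]1>>CCCC[C:7]#[N+:8][N-:6]C.[N:3]#[N:5]`

`C[n:6]1[n:5][n:3][c:7](CC2OCCO2)[n:8]1>>C[N-:6][N+:8]#[C:7]CC1OCCO1.[N:5]#[N:3]`

Each of the two reactions drawn here, read from left to right, is a loss of dinitrogen from a 2-substituted tetrazole to a nitrile imine.

The single change between the two structures is the group on the methylene carbon attached to the tetrazole ring: the propyl member has a propyl group there, an open chain of three carbon atoms, and the 1,3-dioxolan-2-yl member has a 1,3-dioxolan-2-yl group, a saturated ring. That ring has five atoms, two oxygen and three carbon, and it is joined to the methylene carbon through the carbon that stands between the two oxygen atoms. Each tetrazole is a five-membered ring of four nitrogen atoms and one carbon atom. Going round the ring, C7 is bonded to N3, N3 to N5, N5 to N6, N6 to N8 and N8 back to C7. N6 bears a methyl group, and C7 bears the methylene carbon. The changed group is separated from C7 by that methylene carbon. In both reactions C7-N3 breaks and N6-N5 breaks, so the ring opens and N3 and N5 leave as dinitrogen, drawn with a triple bond. The nitrile imine retains the chain of C7, N8 and N6: C7 and N8 are drawn with a triple bond, N8 has a formal positive charge, and N6, with its methyl group, has a formal negative charge.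

Both members' barriers are counted from the reactant at its lowest located minimum; no structure is optimised anew for either level: the geometries are those of B3LYP-D3(BJ)/def2-SVP; a gap is called only where it is larger than 1.0 kcal/mol; every barrier below is an electronic energy in the gas phase. The barriers at B3LYP-D3(BJ)/def2-SVP are 44.0 kcal/mol for the propyl member and 42.7 kcal/mol for the 1,3-dioxolan-2-yl member: the 1,3-dioxolan-2-yl member has the lower barrier, by 1.3 kcal/mol. At ωB97M-V/def2-TZVP, the propyl member has a barrier of 50.9 kcal/mol and the 1,3-dioxolan-2-yl member one of 49.7 kcal/mol: the 1,3-dioxolan-2-yl member has the lower barrier, by 1.2 kcal/mol. Set against B3LYP-D3(BJ)/def2-SVP, ωB97M-V/def2-TZVP moves the propyl member's barrier by +6.9 kcal/mol and the 1,3-dioxolan-2-yl member's by +7.0 kcal/mol; the gap between the two, counted as the 1,3-dioxolan-2-yl member's barrier less the propyl member's, changes from -1.3 kcal/mol to -1.2 kcal/mol, by 0.1 kcal/mol. For the 46 pairs counted in this class, which 46 reactions make up, the sizes of the moves have these medians: 7.6 kcal/mol for a barrier, 0.4 kcal/mol for a gap; for eight of ten gaps the move is 1.1 kcal/mol or less; of the 30 pairs whose gap is called at B3LYP-D3(BJ)/def2-SVP, the order at ωB97M-V/def2-TZVP is the same in 26, the reverse in none and too close to call in 4; this pair is one of those counted. If a further pair of this class is in question, the estimate of the gap at ωB97M-V/def2-TZVP is the gap at B3LYP-D3(BJ)/def2-SVP, to within 1.1 kcal/mol in eight cases of ten; a barrier by itself moves by 7.6 kcal/mol in the median, at least twice as far as a gap (0.4 kcal/mol); none of these numbers says how accurate either level is. This pair's own move of the gap, 0.1 kcal/mol, lies within the 1.1 kcal/mol that covers eight cases of ten; the 1,3-dioxolan-2-yl member has the lower barrier at B3LYP-D3(BJ)/def2-SVP and at ωB97M-V/def2-TZVP alike: the order holds.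

How often such an estimate holds was counted on some computed cases of the class; for further cases it may hold less often.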